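The forecaster's first thought, as I retell it to myself: the reacting atoms should close a six-membered ring, and a hydrogen should travel across it. Let me check that against the drawing before I go on. I start from `C/[N:2]=[CH:7]/[N:1](C)[CH:5](N)[CH3:8]`. I walk round: N2, C7, N1, C5, C8, H8. Six atoms. Good.

Now the changes as drawn. N2-H8 forms. C8-H8 breaks. C5-N1 breaks. C5-C8 and C7-N1 each rise to a double bond, and N2-C7 drops to a single bond. The products are `C=CN` and `C/N=C/NC`. I commit to that and move on.

What did the forecaster make of the barrier? The forecaster reasoned that N2 is strongly basic, so that taking up H8 should cost little. It reasoned that C5 would become somewhat cationic as its bond to N1 stretches, and that the amino group on C5 should steady it with its lone pair. It expected the new double bond to end up conjugated with that amino group. It thought that the lone pair left on N1 would feed into the amidine unit and make the cleavage cheaper. The forecaster concluded that the barrier should lie below that of a plain hydrocarbon case of the same kind.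

And the geometry? The forecaster expected the heavy-atom bond to be stretched strongly, while the bond from carbon to hydrogen should be stretched by a smaller fraction. It pictured the hydrogen transfer near its midpoint, with the new pi bonds expected to be only partly made. The forecaster judged that the transition state should therefore be central.

Now I go through the calculation, geometry before energy. I take the hydrogen's old bond. The starting structure has a C8-H8 distance of 1.10 Å at the reactant end of the path, and the saddle point has a C8-H8 distance of 1.30 Å at the transition state. The forecast of 1.35 Å for C8-H8 was 0.05 Å too long, which counts as a hit.

Next, the bond between the two fragments. It starts from a C5-N1 distance of 1.49 Å at the reactant end of the path and reaches a C5-N1 distance of 2.26 Å at the transition state. On this length, the forecast of 2.05 Å for C5-N1 was 0.21 Å too short.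

How far have the bonds come? I need a convention for that: by bond order is meant the Wiberg bond order in the IAO basis, by charge the IAO charge, at B3LYP-D3(BJ)/def2-SVP. With it in hand, N2-H8 has made 43% of its change in bond order at the transition state, and C8-H8 has made 45% of its change in bond order. For the cleaving heavy-atom bond, C5-N1 has made 72% of its change in bond order. Over the set, the three forming and breaking bonds have made 53% of their change in bond order on average. As to where the saddle point sits: the blind forecast that the transition state would be central holds: this is a central transition state.

Only the energy is left. I fix the terms once: the level is M06-2X/def2-TZVP//B3LYP-D3(BJ)/def2-SVP in the gas phase and the energies are given in electronic energy, unless something else is named; a barrier is counted from the minimum at the reactant end of the path. The climb comes out as a 51.2 kcal/mol barrier in electronic energy above the minimum at the reactant end of the path at M06-2X/def2-TZVP//B3LYP-D3(BJ)/def2-SVP in the gas phase. The blind forecast of 40.0 kcal/mol for the barrier in electronic energy above the minimum at the reactant end of the path at M06-2X/def2-TZVP//B3LYP-D3(BJ)/def2-SVP in the gas phase was 11.2 kcal/mol too low.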